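Question: how high is the barrier when `[CH2-:3]/[N+:4](C)=[CH:1]/C(C)=O` adds to `[CH2:7]=[C:6](C#N)C#N` to give `CC(=O)[C@H]1CC(C#N)(C#N)CN1C`, and from which starting point is that number counted?

Start with the groups at the reacting atoms. In the ylide, C1 carries an acetyl group and C3 is a plain methylene end with the formal negative charge. N4, between them, carries a methyl group and the formal positive charge. In the alkene, C6 carries two cyano groups and C7 is a methylene end. The bonds C1-C7 and C3-C6 form, so a five-membered ring with one nitrogen closes. In the product, C7-C6 and N4-C1 drop to single bonds. In the transition state, the acetyl carbonyl group is s-cis to the N4-C1 double bond.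

From the structures one would expect a quick addition. The forecaster reasoned that the acetyl group should calm the ylide somewhat, but that the two cyano groups should bring the frontier orbitals of the partners close. It thought that the s-cis shape should keep the acetyl group conjugated and should cost little, so a low positive barrier was expected. For the reaction energy the forecaster argued that two new sigma bonds should outweigh one pi bond and the delocalised ylide. It expected a strong release of energy, which the lost conjugation of the acetyl group should temper.

Now the convention: barriers are counted from the separated molecules; unless something else is named they are given in electronic energy, in the gas phase, at ωB97M-V/def2-TZVP//B3LYP-D3(BJ)/def2-SVP. For this saddle point the calculation finds a -10.1 kcal/mol barrier in electronic energy above the separated molecules at ωB97M-V/def2-TZVP//B3LYP-D3(BJ)/def2-SVP in the gas phase. On the height of the step, the blind forecast of 6.0 kcal/mol for the barrier in electronic energy above the separated molecules at ωB97M-V/def2-TZVP//B3LYP-D3(BJ)/def2-SVP in the gas phase lies 16.1 kcal/mol over the calculated value. The ring closure itself comes with a -60.0 kcal/mol reaction energy in electronic energy between the separate, relaxed molecules of the two sides at ωB97M-V/def2-TZVP//B3LYP-D3(BJ)/def2-SVP in the gas phase. The blind forecast of -45.0 kcal/mol for the reaction energy in electronic energy between the separate, relaxed molecules of the two sides at ωB97M-V/def2-TZVP//B3LYP-D3(BJ)/def2-SVP in the gas phase lies 15.0 kcal/mol over the calculated value.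

Now the other starting point of the count. Here the same saddle point stands for a 0.0 kcal/mol barrier in electronic energy above the complex of the two partners at ωB97M-V/def2-TZVP//B3LYP-D3(BJ)/def2-SVP in the gas phase. At the level of the geometry, counted from the complex of the two partners the barrier in electronic energy at B3LYP-D3(BJ)/def2-SVP in the gas phase is 13.3 kcal/mol higher than counted from the separated molecules. One caution: in a basis of this size each partner borrows the other's basis functions once the two are close, which lowers the complex and the transition state by a few kcal/mol against the separated molecules (basis-set superposition).

Next comes the level of theory on fixed geometries: with the saddle point and the minima on both sides kept as optimised at B3LYP-D3(BJ)/def2-SVP, the barrier in electronic energy above the separated molecules in the gas phase comes to -13.2 kcal/mol at B3LYP-D3(BJ)/def2-SVP, -13.0 kcal/mol at M06-2X/6-31G(d), -10.3 kcal/mol at M06-2X/def2-TZVP, -14.3 kcal/mol at PBE0-D3(BJ)/def2-SVP and -10.1 kcal/mol at ωB97M-V/def2-TZVP. Against the geometry's own level, in electronic energy in the gas phase, the change from B3LYP-D3(BJ)/def2-SVP to M06-2X/def2-TZVP//B3LYP-D3(BJ)/def2-SVP raises the barrier, counted from the separated molecules, by 2.9 kcal/mol. With the other hybrid functional, in electronic energy in the gas phase, the change from B3LYP-D3(BJ)/def2-SVP to PBE0-D3(BJ)/def2-SVP//B3LYP-D3(BJ)/def2-SVP lowers the barrier, counted from the separated molecules, by 1.1 kcal/mol.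

The medium comes at the end. For the polar solvent, going from the gas phase to the SMD (solvation model based on density) continuum model of acetonitrile at B3LYP-D3(BJ)/def2-SVP, in electronic energy, lowers the barrier, counted from the separated molecules, by 1.3 kcal/mol. For the unpolar one, going from the gas phase to the SMD (solvation model based on density) continuum model of toluene at B3LYP-D3(BJ)/def2-SVP, in electronic energy, moves the barrier, counted from the separated molecules, by 0.2 kcal/mol, which counts as about the same.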